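Let us write the step on the board: `Fc1ccc([C:7]#[N+:8][CH2-:3])cc1.CC(C)[C:1]#[CH:4]>>CC(C)[C:1]1=[CH:4][CH2:3][N:8]=[C:7]1c1ccc(F)cc1`. Two bonds have to be made, C7-C1 and C3-C4, and the drawing breaks none. On the left, C7 carries the fluorophenyl ring and is bonded to N8, and N8 is bonded to the methylene carbon C3. N8 bears the formal positive charge and C3 the formal negative one. In the alkyne, C1 carries the isopropyl group and C4 carries the terminal hydrogen. C1-C4 is a triple bond there and a double bond in the product, and C7-N8 likewise goes from triple to double. The new bonds join C7 to C1 and C3 to C4, so a five-membered ring closes from C1, C4, C3, N8 and C7.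

As drawn, from left to right, this step is a 1,3-dipolar cycloaddition of a nitrile ylide to an alkyne.

We have the saddle point and the minima on both sides optimised at B3LYP-D3(BJ)/def2-SVP, and every other level is a single point on those geometries. So we have three questions for the board. How far does each other level shift the barrier? How high is the barrier at each level? And what does the reaction energy come to? One convention before the numbers: unless the sentence names something else, read every energy as electronic energy at B3LYP-D3(BJ)/def2-SVP in the gas phase and every barrier as measured from the separated molecules.

The shifts come first, and we begin with B3LYP/6-31G(d), where the dispersion term is absent and the basis set is another. Set against B3LYP-D3(BJ)/def2-SVP, B3LYP/6-31G(d)//B3LYP-D3(BJ)/def2-SVP raises the barrier, counted from the separated molecules, by 5.6 kcal/mol; both barriers are in electronic energy in the gas phase. Next we take the dispersion term out of the geometry's own level, which gives B3LYP/def2-SVP. At B3LYP-D3(BJ)/def2-SVP, in electronic energy, the D3(BJ) dispersion term lowers the barrier, counted from the separated molecules, by 7.4 kcal/mol. Now comes PBE0-D3(BJ)/def2-SVP, a second functional on the same basis set, with the dispersion term kept. Set against B3LYP-D3(BJ)/def2-SVP, PBE0-D3(BJ)/def2-SVP//B3LYP-D3(BJ)/def2-SVP moves the barrier, counted from the separated molecules, by 0.8 kcal/mol: the two values count as about the same; both barriers are in electronic energy in the gas phase. Two levels remain, ωB97M-V/def2-TZVP and ωB97X-D/6-311+G(d,p). Set against B3LYP-D3(BJ)/def2-SVP, ωB97M-V/def2-TZVP//B3LYP-D3(BJ)/def2-SVP raises the barrier, counted from the separated molecules, by 2.7 kcal/mol; both barriers are in electronic energy in the gas phase. Set against B3LYP-D3(BJ)/def2-SVP, ωB97X-D/6-311+G(d,p)//B3LYP-D3(BJ)/def2-SVP raises the barrier, counted from the separated molecules, by 3.0 kcal/mol; both barriers are in electronic energy in the gas phase.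

Now we write down the barriers themselves, in the same order. Our reference entry is a barrier that comes to 6.0 kcal/mol above the separated molecules, in electronic energy at B3LYP-D3(BJ)/def2-SVP in the gas phase. Beside it we write a barrier that comes to 11.6 kcal/mol above the separated molecules, in electronic energy at B3LYP/6-31G(d)//B3LYP-D3(BJ)/def2-SVP in the gas phase. The next line on the board is a barrier that comes to 13.4 kcal/mol above the separated molecules, in electronic energy at B3LYP/def2-SVP//B3LYP-D3(BJ)/def2-SVP in the gas phase. Under that we put a barrier that comes to 5.2 kcal/mol above the separated molecules, in electronic energy at PBE0-D3(BJ)/def2-SVP//B3LYP-D3(BJ)/def2-SVP in the gas phase. Then we note a barrier that comes to 8.7 kcal/mol above the separated molecules, in electronic energy at ωB97M-V/def2-TZVP//B3LYP-D3(BJ)/def2-SVP in the gas phase. The column closes with a barrier that comes to 9.0 kcal/mol above the separated molecules, in electronic energy at ωB97X-D/6-311+G(d,p)//B3LYP-D3(BJ)/def2-SVP in the gas phase.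

The reaction as a whole is our remaining question, and the same six levels answer it. We open a second column with a reaction energy that comes to -90.4 kcal/mol between the separate, relaxed molecules of the two sides, in electronic energy at B3LYP-D3(BJ)/def2-SVP in the gas phase. Then comes a reaction energy that comes to -85.1 kcal/mol between the separate, relaxed molecules of the two sides, in electronic energy at B3LYP/6-31G(d)//B3LYP-D3(BJ)/def2-SVP in the gas phase. Its neighbour on the board is a reaction energy that comes to -81.4 kcal/mol between the separate, relaxed molecules of the two sides, in electronic energy at B3LYP/def2-SVP//B3LYP-D3(BJ)/def2-SVP in the gas phase. We go on to a reaction energy that comes to -101.1 kcal/mol between the separate, relaxed molecules of the two sides, in electronic energy at PBE0-D3(BJ)/def2-SVP//B3LYP-D3(BJ)/def2-SVP in the gas phase. Below it stands a reaction energy that comes to -93.7 kcal/mol between the separate, relaxed molecules of the two sides, in electronic energy at ωB97M-V/def2-TZVP//B3LYP-D3(BJ)/def2-SVP in the gas phase. And we finish the column with a reaction energy that comes to -94.7 kcal/mol between the separate, relaxed molecules of the two sides, in electronic energy at ωB97X-D/6-311+G(d,p)//B3LYP-D3(BJ)/def2-SVP in the gas phase.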